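Student: How high is the barrier when propene inserts into the four-membered ring, and how closely could that be estimated from the structures alone?

Let us begin with what the forecaster could see. It had the two reactants, `CC1O[C:1](=O)[C:7]1=O` and `C[CH:6]=[CH2:3]`, the product `CC1O[C:1](=O)[CH:6](C)[CH2:3][C:7]1=O`, and the list of bonds that change. It had nothing from the calculation itself. Read off the drawings, the change is this. In the reactant ring C1 and C7 are neighbours, each bearing a carbonyl oxygen. In the product the two alkene carbons stand between them, so a six-membered ring replaces the four-membered one. C6-C1 forms, C3-C7 forms, C1-C7 breaks, and C6-C3 drops to a single bond. The four reacting atoms make a ring of four at the transition state.

Now the reasoning. The forecaster argued that three bonds rearranging at once would get no orbital assistance of the kind that helps a cycloaddition. It therefore expected the barrier to be high. It thought that the small ring and the electrophilic character of both carbonyl carbons would temper that height somewhat. The forecaster reasoned that the methyl group makes C6 the better carbon to carry positive character. The terminal carbon C3 should then bond to C7 ahead of the other new bond. From this the forecaster inferred that C6-C1 would still be long and weakly formed at the transition state. It pictured C1-C7 as stretched toward breaking but not yet gone. The transition state as a whole was expected to be central between the two sides.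

The RGD1 data set gives the saddle point and the energies: electronic energies at B3LYP-D3/TZVP in the gas phase, each side as the set optimised it, each molecule on its own. Ours, on the set's geometries, are the bond orders (Wiberg, IAO basis) and the IAO charges, at B3LYP-D3(BJ)/def2-SVP. The set assigned the saddle point to this reaction with a trained classifier, and it reports no path followed from it at a DFT level.

With that said, we can look at the geometry. The saddle point shows C6-C1 at 2.30 Å and C3-C7 at 1.73 Å and C1-C7 at 1.87 Å at the transition state. The bond orders put the same three bonds on a common scale: C3-C7 has made 66% of its change in bond order, and C1-C7 has made 42% of its change in bond order. For the remaining new bond, C6-C1 has made 20% of its change in bond order. The alkene bond itself shows a bond order of 1.22 for C6-C3. The charges on the alkene carbons are also worth a look: the calculation gives C3 with a charge of -0.31 e and C6 with a charge of 0.03 e. As an overall figure, on average the three forming and breaking bonds stand at 43% of their change in bond order.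

Then the energies, which is what you asked about. The calculation gives a barrier of 40.1 kcal/mol above the separate reactants. For the whole step it gives a -43.6 kcal/mol reaction energy. The way back has an 83.6 kcal/mol reverse barrier above the product.

Now we can go through the forecast item by item. On the new bond at the ester carbon: the blind forecast of 2.35 Å for C6-C1 at the transition state came out 0.05 Å too long, which counts as a hit. On the ring bond that opens: the forecast of 2.05 Å for C1-C7 came out 0.18 Å too long. On the place of the saddle point between the two sides: the blind forecast that the transition state would be central holds: the transition state is central. On the energy needed: the blind forecast of 44.0 kcal/mol for the barrier came out 3.9 kcal/mol too high.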